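`CC(C)/[CH:4]=[S+:7]/[O-:1].FC(F)(F)[C:6]#[CH:5]>>CC(C)[C@H:4]1[S:7][O:1][C:6](C(F)(F)F)=[CH:5]1`

`CC(C)/[CH:4]=[S+:7]/[O-:1].C1CC1[C:6]#[CH:5]>>CC(C)[C@@H:4]1[S:7][O:1][C:6](C2CC2)=[CH:5]1`

Read from left to right, both reactions drawn here are of one class: each is a 1,3-dipolar cycloaddition of a sulfine (a thiocarbonyl oxide) to an alkyne.

The trifluoromethyl member and the cyclopropyl member differ in one thing: the group on C6 of the alkyne, a trifluoromethyl group in the one and a cyclopropyl group in the other. The sulfine is the same molecule in both members. It has an isopropyl group and one hydrogen on C4, a double bond from C4 to S7, and O1 attached to S7, with a formal positive charge on S7 and a formal negative charge on O1. The alkyne has a triple bond between C5 and C6, and C5 carries a hydrogen at the open end of the chain. In both members two new bonds form: C4-C5 and O1-C6. C4-S7 drops to a single bond, and C5-C6 ends as a double bond. No bond is drawn as breaking. The changed group sits directly on C6, an atom of the triple bond and one end of the new bond O1-C6. Each product is a neutral ring of five atoms, running C4, S7, O1, C6, C5, with the isopropyl group on C4 and the changed group on C6.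

No lower barrier is named where the two lie within 1.0 kcal/mol; the kind of energy and the level stay the same throughout: electronic energy, at B3LYP-D3(BJ)/def2-SVP; either member's barrier starts from the separated molecules; the geometries come from the gas phase for both media.

The trifluoromethyl member comes to a barrier of 9.2 kcal/mol in the gas phase, the cyclopropyl member to one of 10.4 kcal/mol; between the two lies a gap of 1.2 kcal/mol, the trifluoromethyl member being the lower.

The barriers in a conductor-like polarizable continuum model of acetonitrile are 10.3 kcal/mol for the trifluoromethyl member and 12.6 kcal/mol for the cyclopropyl member; the trifluoromethyl member's is the lower by 2.3 kcal/mol.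

From the gas phase to the conductor-like model of acetonitrile the trifluoromethyl member's barrier moves by +1.1 kcal/mol and the cyclopropyl member's by +2.2 kcal/mol; with its sign, as the cyclopropyl member's barrier less the trifluoromethyl member's, the gap reads +1.2 kcal/mol and then +2.3 kcal/mol: a move of 1.1 kcal/mol.

For the 562 pairs counted in this class, which 457 reactions make up, the sizes of the moves have these medians: 3.0 kcal/mol for a barrier, 0.4 kcal/mol for a gap; for eight of ten gaps the move is 1.0 kcal/mol or less; where the gap is called in the gas phase, in 276 pairs, the order holds in the conductor-like model of acetonitrile in 221, turns in 1 and is too close to call in 54; this pair is among those counted.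

When a further pair of the class is taken up, the estimate of the gap in the conductor-like model of acetonitrile is the gap in the gas phase, to within 1.0 kcal/mol in eight cases of ten; the barriers themselves move at least twice as far: 3.0 kcal/mol in the median against 0.4 kcal/mol; these numbers are on the change of medium alone, not on how true the continuum model is.

This pair's own move of the gap, 1.1 kcal/mol, lies beyond the 1.0 kcal/mol of eight in ten; the trifluoromethyl member has the lower barrier in the gas phase and in the conductor-like model of acetonitrile alike: the order holds.

How often such an estimate holds was counted on some computed cases of the class; for further cases it may hold less often.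

A basis as small as def2-SVP describes oxidised sulfur poorly. Outside that comparison, on the same geometries, the more reliable ωB97M-V/def2-TZVP gives gas-phase barriers of 19.2 kcal/mol for the trifluoromethyl member and 20.6 kcal/mol for the cyclopropyl member.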